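`C[C:3]1=[CH:9][CH2:2][S:8](=O)(=O)[CH2:6][CH:1]=[C:7]1C(F)(F)F>>C/[C:3]([CH:9]=[CH2:2])=[C:7](\C(F)(F)F)[CH:1]=[CH2:6].O=[S:8]=O` is the trifluoromethyl member, and `C[C:3]1=[CH:9][CH2:2][S:8](=O)(=O)[CH2:6][CH:1]=[C:7]1C#N>>C/[C:3]([CH:9]=[CH2:2])=[C:7](\C#N)[CH:1]=[CH2:6].O=[S:8]=O` is the cyano member. The two reactions shown share their class: either one, taken from left to right as drawn, is a cheletropic loss of sulfur dioxide from a 2,7-dihydrothiepine 1,1-dioxide to a hexa-1,3,5-triene whose middle double bond is cis along the chain.

The one change between the two structures is the group on C7: a trifluoromethyl group in the trifluoromethyl member, a cyano group in the cyano member. On the left-hand side of each reaction stands one molecule, a seven-membered ring of S8 and six carbon atoms, in which S8 carries two oxygen atoms and is bonded to C2 and C6. On the right-hand side stand two molecules: sulfur dioxide, which holds S8, and an open chain running C2, C9, C3, C7, C1, C6. In both reactions C2-S8 and C6-S8 break. C9-C3 and C7-C1 drop to single bonds. C2-C9, C3-C7 and C1-C6 rise to double bonds. The changed group sits on C7 on both sides. C7 is itself an atom whose bonds change, as an end of C3-C7 and of C7-C1. From the bonds that break, the group stands further off: C1 lies between C7 and C6, and C3 and C9 lie between C7 and C2.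

Reaction energies are ranked with their signs, the more negative being the lower, and not ranked at 1.0 kcal/mol or less apart; for both members the reaction energy is taken between the separate, relaxed molecules of the two sides, right-hand side less left-hand side; neither the kind of energy nor the medium changes: each number is an electronic reaction energy in the gas phase; structures are not part of the comparison: reactants and products are those optimised at B3LYP-D3(BJ)/def2-SVP for both levels. At M06-2X/def2-TZVP, 26.9 kcal/mol is computed as the reaction energy of the trifluoromethyl member, 18.0 kcal/mol as that of the cyano member; the cyano member's reaction energy is the lower of the two, by 8.9 kcal/mol. The reaction energies at ωB97M-V/def2-TZVP are 27.3 kcal/mol (the trifluoromethyl member) and 18.4 kcal/mol (the cyano member); the two differ by 8.9 kcal/mol, with the cyano member the lower. Run the cyano member's reaction forwards and the trifluoromethyl member's backwards, on paper: the energy of that exchange is the cyano member's reaction energy less the trifluoromethyl member's. The trifluoromethyl member's reaction energy shifts by +0.4 kcal/mol between M06-2X/def2-TZVP and ωB97M-V/def2-TZVP; the cyano member's shifts by +0.4 kcal/mol; the difference is -8.9 kcal/mol both times: unchanged to the tenth. The count for this class covers 128 pairs built from 92 reactions: the median shift of a reaction energy is 0.1 kcal/mol in size, the median change of a difference 0.2 kcal/mol; eight in ten differences change by 0.4 kcal/mol or less; a lower member is named at M06-2X/def2-TZVP in 71 pairs; at ωB97M-V/def2-TZVP that member stays lower in 67, gives way in none, and the call is too close in 4; the pairs counted for the class include this pair. Looking ahead to the next pair of this class, take the difference at ωB97M-V/def2-TZVP to be its value at M06-2X/def2-TZVP: within 0.4 kcal/mol of that value eight times out of ten; the lower member stays the lower in 67 of 71 pairs that can be ranked; here the difference is no steadier than a single reaction energy, whose median shift is 0.1 kcal/mol against 0.2 kcal/mol; the accuracy of either level is not what these counts test. In this pair the difference is the same to the tenth at both settings, within the rule's 0.4 kcal/mol; and the cyano member keeps the lower reaction energy from M06-2X/def2-TZVP to ωB97M-V/def2-TZVP.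

How often such an estimate holds was counted on some computed cases of the class; for further cases it may hold less often.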